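We write the step on the board: `C(CCO)C#CC#C/C=C/C=C/[CH:7]=[CH:2]/C(CCC)=O.C1[CH:3]=[CH:1][CH:6]=[CH:8]1.c1(cc(NC(=S)NC2CCCCC2)cc(C(F)(F)F)c1)C(F)(F)F>>[C@H:3]12[C@H:7]([C@@H:2]([C@H:8](C1)[CH:6]=[CH:1]2)C(CCC)=O)/C=C/C=C/C#CC#CCCCO.C1C(CCCC1)NC(Nc1cc(cc(c1)C(F)(F)F)C(F)(F)F)=S`.

The forecaster pictured the cyclopentadiene as the four-carbon partner and the double bond between C2 and C7 as the two-carbon partner. The forecaster saw the structures, the changing bonds, the method and the questions, and no number. The drawing shows a Diels-Alder reaction of an unsaturated carbonyl compound with a thiourea beside it.

Let us read the drawing slowly. The ketone carbonyl stands on C2, and the long chain of double and triple bonds stands on C7. In the product C7 is bonded to C3 and C2 is bonded to C8. C1-C6 is drawn as a double bond there, and C2-C7, C3-C1 and C6-C8 have dropped from double to single bonds. The methylene carbon of the cyclopentadiene stands between C3 and C8 on both sides, and the aryl cyclohexyl thiourea is drawn unchanged.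

The forecaster assumed that the thiourea would bind the ketone oxygen through its two nitrogen-hydrogen groups. That binding should polarize the double bond. The forecaster reasoned that C7 would be the electrophilic end, so C3 should attack it first. C2 should then take on enolate-like character and bond to C8 later. The long conjugated chain on C7 might offset this in part, but the ketone should remain the stronger influence. The forecaster concluded that C2-C8 should be much longer than C7-C3 at the saddle.

Then the height of the step. The forecaster reasoned that partners lying together from the outset would give up the benefit of their attraction. The barrier should then be higher than one counted from separated molecules. The forecaster judged that the cyclopentadiene would be very reactive and the bound ketone a good partner. Against this, the substituent on C7 should add a cost, and some conjugation should be lost as C7 pyramidalizes.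

Now we open the calculation. The structures and energies were produced by a neural network potential, OrbMol v2. The potential approximates ωB97M-V with def2-TZVPD. A small network taught on similar steps at the potential's target DFT level corrected geometries and energies alike. Barriers are counted from the starting minimum, as gas-phase electronic energy; at the reactant end the molecules lie together as a single complex.

The calculation puts the step at an 18.1 kcal/mol barrier. The blind guess of 14.0 kcal/mol for the barrier ended up 4.1 kcal/mol too low. Next comes a -17.9 kcal/mol reaction energy, from one end of the path to the other, where the products remain together as one complex. Only one starting conformer and arrangement of the partners was followed.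

We turn to the bonds. The bond orders are Wiberg's, taken from GFN2-xTB. The transition state shows C7-C3 with a bond order of 0.35 at the saddle point and C2-C8 with a bond order of 0.21. On the substrate we read C2-C7 with a bond order of 1.38. Around the cyclopentadiene ring we read C3-C1 with a bond order of 1.42, C1-C6 with a bond order of 1.39 and C6-C8 with a bond order of 1.50.

Now the lengths. The product has C7-C3 of length 1.57 Å at the path's product end and C2-C8 measuring 1.58 Å at the product end. Back on the saddle point, the structure has C7-C3 at 2.09 Å at the saddle point. The forecast of 2.10 Å for C7-C3 turned out 0.01 Å too long. The same structure has C2-C8 at 2.38 Å at the saddle point. The forecast of 2.45 Å for C2-C8 proved 0.07 Å too long. The drawing leaves out a hydrogen bond from a hydrogen on nitrogen of the aryl cyclohexyl thiourea to a carbonyl oxygen, present at all three points. The carbonyl group on the alkene lies away from the diene (exo), and the other approach is not told here.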